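`[CH:9]#[N+:2][NH-:3].COC(=O)[CH:6]=[C:1](C)C>>COC(=O)[C@@H:6]1[CH:9]=[N:2][NH:3][C:1]1(C)C`

`[CH:9]#[N+:2][NH-:3].C[C:1](C)=[CH:6]C=O>>C[C:1]1(C)[NH:3][N:2]=[CH:9][C@@H:6]1C=O`

The two reactions drawn here belong to one class: read from left to right, each is a 1,3-dipolar cycloaddition of a nitrile imine to an alkene.

The nitrile imine is the same in the methoxycarbonyl member and the formyl member: a chain of three atoms. Its end carbon C9 carries one hydrogen and is triple-bonded to N2, which bears the positive charge; N2 is joined to N3, which carries one hydrogen and the negative charge. The alkene core is also the same: C1 carries two methyl groups, C6 carries one hydrogen, and a double bond joins the two. In both members, C9-C6 forms and N3-C1 forms in the same step. C6-C1 drops to a single bond. C9-N2 goes from triple to double as drawn. No pair of bonded atoms comes apart.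

The one group that is changed stands on C6, an atom that gains a bond. The methoxycarbonyl member has an ester group there, and the formyl member has an aldehyde group. Each product is a ring of five atoms, running C6, C9, N2, N3, C1. It has a double bond between C9 and N2, a hydrogen on N3, the two methyl groups on C1, and the changed group on C6. Neither product carries a formal charge.

At 1.0 kcal/mol or less a gap counts as too close to call; every barrier below is an electronic energy at B3LYP-D3(BJ)/def2-SVP; either member's barrier starts from the separated molecules; each structure is the one optimised in the gas phase, with the solvent model added by a single-point calculation.

In the gas phase the calculation gives 3.9 kcal/mol for the methoxycarbonyl member and 3.2 kcal/mol for the formyl member; at 0.7 kcal/mol apart the two are too close to call.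

In a conductor-like polarizable continuum model of acetonitrile the barrier is 6.2 kcal/mol for the methoxycarbonyl member and 5.0 kcal/mol for the formyl member: the formyl member has the lower barrier, by 1.2 kcal/mol.

Going from the gas phase to the conductor-like model of acetonitrile, the barrier of the methoxycarbonyl member moves by +2.3 kcal/mol, that of the formyl member by +1.8 kcal/mol: the gap (the formyl member's barrier less the methoxycarbonyl member's) goes from -0.7 kcal/mol to -1.2 kcal/mol and so moves by 0.5 kcal/mol.

Taking the counted pairs of the class together, 52 pairs of 65 reactions, a gap moves by 0.4 kcal/mol in the median where a barrier moves by 2.4 kcal/mol (sizes alone), and by 1.1 kcal/mol or less in eight pairs of ten; among the 33 pairs with a called gap in the gas phase the order is the same in the conductor-like model of acetonitrile for 31, the other way round for none and too close to call for 2; this pair is not one of those counted.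

For a further pair of this class, the gap in the gas phase carries over to the conductor-like model of acetonitrile as it is, within 1.1 kcal/mol in eight cases of ten; a single barrier is another matter: its median move, 2.4 kcal/mol, is at least twice the gap's, 0.4 kcal/mol; these numbers leave aside how near the continuum model comes to the truth.

Worked on this pair: a move of 0.5 kcal/mol, within the allowance of 1.1 kcal/mol; and an order that cannot be called in the gas phase is called in the conductor-like model of acetonitrile: the lower barrier is the formyl member's.

How often such an estimate holds was counted on some computed cases of the class; for further cases it may hold less often.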